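We have five bonds to account for in `NC(=O)[CH:7]=[CH2:3].CC(C)[C:9](=[O:1])[O:6][OH:8]>>NC(=O)[C@@H:7]1[CH2:3][O:8]1.CC(C)[C:9]([OH:1])=[O:6]`: C3-O8, C7-O8 and H8-O1 form, while O8-H8 and O8-O6 break. On the left, C3 and C7 are the doubly bonded carbons of `[CH2:3]=[CH:7]C(N)=O`, with the amide group on C7, and O8 stands at the end of the peroxy chain of `CC(C)[C:9](=[O:1])[O:6][OH:8]`, carrying H8. On the right, O8 is bonded to both C3 and C7. The product `NC(=O)[C@@H:7]1[CH2:3][O:8]1` has a three-membered ring. H8 passes from O8 to O1, and that leaves `CC(C)[C:9](=[O:6])[OH:1]`. C3-C7 drops to a single bond, C9-O1 drops to a single bond, and O6-C9 rises to a double bond.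

The step drawn here, read from left to right, is an epoxidation of an alkene by a peracid (the Prilezhaev reaction).

Now, how high is the saddle point of this step? From which starting point do we count it? And what becomes of the number when we keep the structures and change the level?

At the top of the board we write the setting, unless another is named: electronic energy, ωB97M-V/def2-TZVP//B3LYP-D3(BJ)/def2-SVP, the gas phase, with a barrier measured from the separated molecules. The calculation finds a 26.4 kcal/mol barrier in electronic energy above the separated molecules at ωB97M-V/def2-TZVP//B3LYP-D3(BJ)/def2-SVP in the gas phase for this step.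

Two partners also offer us a second start: the complex they form, which is the minimum at the reactant end of the path. From that minimum the step has a 32.1 kcal/mol barrier in electronic energy above the complex of the two partners at ωB97M-V/def2-TZVP//B3LYP-D3(BJ)/def2-SVP in the gas phase. How far apart do the two zeros lie at the level of the geometry? Counted from the complex of the two partners the barrier in electronic energy at B3LYP-D3(BJ)/def2-SVP in the gas phase is 9.1 kcal/mol higher than counted from the separated molecules. Keep basis-set superposition in mind: with a double-zeta basis, partners that sit close use each other's basis functions, so the complex and the saddle point both come out a few kcal/mol too low relative to the separated molecules.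

Now we leave the zero alone and turn to the level. We keep the separated molecules as our start. What does each level make of the same saddle point? In the calculation, one set of structures, the saddle point and the minima on both sides as optimised at B3LYP-D3(BJ)/def2-SVP, gives a barrier in electronic energy above the separated molecules in the gas phase of 13.6 kcal/mol at B3LYP-D3(BJ)/def2-SVP, 15.6 kcal/mol at B3LYP-D3(BJ)/def2-TZVP, 26.0 kcal/mol at ωB97X-D/def2-TZVP and 26.4 kcal/mol at ωB97M-V/def2-TZVP. Taking the shifts one at a time, in electronic energy in the gas phase, the change from B3LYP-D3(BJ)/def2-SVP to B3LYP-D3(BJ)/def2-TZVP//B3LYP-D3(BJ)/def2-SVP raises the barrier, counted from the separated molecules, by 2.0 kcal/mol. Alongside that, in electronic energy in the gas phase, the change from B3LYP-D3(BJ)/def2-SVP to ωB97X-D/def2-TZVP//B3LYP-D3(BJ)/def2-SVP raises the barrier, counted from the separated molecules, by 12.4 kcal/mol.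

Where does the step lead? The step has a reaction energy that comes to -54.5 kcal/mol in electronic energy between the minima at the two ends of the path at B3LYP-D3(BJ)/def2-SVP in the gas phase. The path shows a reaction energy that comes to -54.4 kcal/mol in electronic energy between the minima at the two ends of the path at ωB97M-V/def2-TZVP//B3LYP-D3(BJ)/def2-SVP in the gas phase.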